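How high is the barrier in `COC(=O)c1ccc(-c2cc[n:1][c:9]([N:8]=[N+:4]=[N-:6])c2)cc1>>COC(=O)c1ccc(-c2cc[n:1]3[c:9](c2)[n:8][n:4][n:6]3)cc1`, and how far does that number differ from one level of theory to another?

Let us begin with the bonds. One bond has to be made, N1-N6, and it joins the ring nitrogen N1 to the end nitrogen of the azide chain. No bond has to break outright. Two other bonds change in order: by the computed bond orders, C9-N8 goes up and N4-N6 goes down. Now look at where those atoms sit. The azide chain stands on C9, the carbon next to N1 in the six-membered ring, and runs N8, N4, N6, with a formal plus charge on N4 and a formal minus charge on N6. In the product on the right, the atoms N1, C9, N8, N4 and N6 make a five-membered ring, fused to the six-membered ring along N1 and C9, and the formal charges are gone. The benzene ring with its methyl ester group carries no labels and reads the same on both sides.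

As drawn, from left to right, this step is an azide-tetrazole ring closure.

To answer you, we need a saddle point. It was optimised at B3LYP-D3(BJ)/def2-SVP, together with the minima on both sides, and M06-2X/6-31G(d) and ωB97M-V/def2-TZVP are single points on those same structures. That leaves two open questions. How much does each of these other levels shift the barrier? And on which side of zero does the reaction energy come out at each level?

Unless something else is named, an energy here is an electronic energy at B3LYP-D3(BJ)/def2-SVP in the gas phase, and a barrier is counted from the reactant at its lowest located minimum.

Let us take the shifts before the barriers, starting from the level of the geometries. Going from B3LYP-D3(BJ)/def2-SVP to M06-2X/6-31G(d)//B3LYP-D3(BJ)/def2-SVP, in electronic energy in the gas phase, moves the barrier, counted from the reactant at its lowest located minimum, by 0.6 kcal/mol, which counts as about the same. Then, for the remaining level, going from B3LYP-D3(BJ)/def2-SVP to ωB97M-V/def2-TZVP//B3LYP-D3(BJ)/def2-SVP, in electronic energy in the gas phase, moves the barrier, counted from the reactant at its lowest located minimum, by 0.5 kcal/mol, which counts as about the same.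

Now for the barriers themselves, in the same sequence of levels. In the calculation, keeping the structures of the saddle point and of the minima on both sides as B3LYP-D3(BJ)/def2-SVP gave them, the barrier in electronic energy above the reactant at its lowest located minimum in the gas phase is 20.7 kcal/mol at B3LYP-D3(BJ)/def2-SVP, 21.3 kcal/mol at M06-2X/6-31G(d) and 20.2 kcal/mol at ωB97M-V/def2-TZVP.

Your second question concerns the two ends of the step. The level of the geometries puts the balance at a reaction energy of 1.5 kcal/mol in electronic energy between the separate, relaxed molecules of the two sides at B3LYP-D3(BJ)/def2-SVP in the gas phase. Next comes a reaction energy of -4.7 kcal/mol in electronic energy between the separate, relaxed molecules of the two sides at M06-2X/6-31G(d)//B3LYP-D3(BJ)/def2-SVP in the gas phase. The remaining level gives a reaction energy of -4.1 kcal/mol in electronic energy between the separate, relaxed molecules of the two sides at ωB97M-V/def2-TZVP//B3LYP-D3(BJ)/def2-SVP in the gas phase.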